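In the reaction `C=C[C:1]([CH:2]=[CH2:8])=[O:6].C1C[CH:4]=[CH:9]1>>C=C[C:1]1=[CH:2][CH2:8][C@H:9]2CC[C@H:4]2[O:6]1`, the carbonyl carbon C1 of divinyl ketone, `C=C[C:1](=[O:6])[CH:2]=[CH2:8]`, bears two vinyl groups; in one of them, the methine carbon C2 stands next to C1, with the methylene end C8 beyond it. In cyclobutene, `[CH:4]1=[CH:9]CC1`, each of the alkene carbons C4 and C9 carries one hydrogen and one ring methylene group. The step drawn here, read from left to right, is a hetero-Diels-Alder reaction of a heterodiene with an alkene. The heterodiene is the chain O6, C1, C2, C8 of the ketone, and the second vinyl group hangs on C1 outside that chain. The product, `C=C[C:1]1=[CH:2][CH2:8][C@H:9]2CC[C@H:4]2[O:6]1`, is bicyclic: a six-membered ring of O6, C1, C2, C8, C9 and C4 shares C9-C4 with a four-membered ring that holds the two methylene groups of cyclobutene. Two bonds are new on the product side: C8-C9 forms between the methylene end and one alkene carbon, and O6-C4 forms between the carbonyl oxygen and the other. Three double bonds are gone: C1-O6, C8-C2 and C9-C4 each drops to a single bond, while C2-C1 rises to a double bond. C4 and C9 are drawn as stereocentres, each with one hydrogen.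

The geometries come from B3LYP-D3(BJ)/def2-SVP and stay the same at both levels; the energies are electronic, in the gas phase; reaction energies are differences between the separate, relaxed molecules of the two sides. From B3LYP/def2-SVP to B3LYP-D3(BJ)/def2-SVP this step's reaction energy goes from -31.7 kcal/mol to -38.9 kcal/mol: the reaction energy shifts by -7.2 kcal/mol. For this class (174 counted steps), the median shift is -6.8 kcal/mol, with eight of ten between -8.8 kcal/mol and -5.6 kcal/mol; this step, one of those counted, lies inside that span. With a further step of this class in hand, the class's rule gives that step's reaction energy at B3LYP-D3(BJ)/def2-SVP as the one at B3LYP/def2-SVP less 6.8 kcal/mol; 2.0 kcal/mol is the margin (how far that span reaches from its median); the margin is on the shift between the two levels alone, not on how accurate either level is. On this step: -31.7 kcal/mol less 6.8 kcal/mol gives -38.5 kcal/mol; the value computed at B3LYP-D3(BJ)/def2-SVP is -38.9 kcal/mol; the difference, 0.4 kcal/mol, is inside the margin.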